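Bonds to make and bonds to change, by label, all come off this drawing: `C/[N:1]=[N+:6](\C)[N-:4]C(=O)C(F)(F)F.C/[CH:9]=[CH:5]\C>>C[N:1]1[N:6](C)[N:4](C(=O)C(F)(F)F)[C@@H:5](C)[C@H:9]1C`. The step drawn here, read from left to right, is a 1,3-dipolar cycloaddition of an azimine to an alkene. Two bonds form, N1-C9 and N4-C5. N1-N6 drops to a single bond, and C9-C5 drops to a single bond.

Now the partners. The azimine `C/[N:1]=[N+:6](\C)[N-:4]C(=O)C(F)(F)F` is an open chain of three nitrogens, running N1, N6, N4. N1 carries a methyl group and is joined to N6 by the double bond. N6, the middle nitrogen, carries the second methyl group and the formal positive charge. N4, at the other end of the chain, carries the formal negative charge and a trifluoroacetyl group, attached through its carbonyl carbon. The two methyl groups are drawn on the same side of the double bond between N1 and N6.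

The alkene `C/[CH:9]=[CH:5]\C` is a butene drawn cis. C9 and C5 each bear one methyl group and one hydrogen, and the two methyl groups are drawn on the same side of the double bond. N1 and N4 are the ends of the chain, so each end of the chain pairs with one alkene carbon: N1 with C9, N4 with C5.

The product `C[C@@H:9]1[C@H:5](C)[N:4](C(=O)C(F)(F)F)[N:6](C)[N:1]1C` has a new five-membered ring of three nitrogens and two carbons, with no formal charges. N1 now bears its methyl group, N6 and C9. N4 bears its trifluoroacetyl group, N6 and C5. C5 and C9 are now stereocentres, and their methyl groups are drawn cis on the ring.

The geometries come from B3LYP-D3(BJ)/def2-SVP; the barriers, electronic energies in the gas phase, count from the separated molecules. This step's barrier reads 14.8 kcal/mol at B3LYP/def2-SVP and 4.4 kcal/mol at B3LYP-D3(BJ)/def2-SVP, a move by -10.4 kcal/mol. For that change the class's median is -10.3 kcal/mol over 154 steps computed alike; eight of ten lie between -11.6 kcal/mol and -8.5 kcal/mol; this step lies inside that span. Add the class's median to a barrier at B3LYP/def2-SVP: in eight of ten or more of these steps the sum lay within 1.8 kcal/mol of the barrier at B3LYP-D3(BJ)/def2-SVP; on a next step of the class allow for as much. On this step itself 14.8 kcal/mol with the median added gives 4.5 kcal/mol, 0.1 kcal/mol from the 4.4 kcal/mol at B3LYP-D3(BJ)/def2-SVP: within that allowance. On the same geometries the more reliable ωB97M-V/def2-TZVP gives this step a barrier of 12.5 kcal/mol.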